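Which groups sit on the reacting atoms? In the alkyne `COC(=O)C[C:4]#[C:7]C`, C7 carries a methyl group. C4 carries a methylene group, whose carbon is joined to the carbonyl carbon of a methyl ester. In `[N-:6]=[N+:3]=[O:1]`, the end atoms N6 and O1 each have N3 as their sole partner and carry no further group; N6 bears the formal negative charge and N3 the formal positive charge.

How does the step look as drawn? `[N-:6]=[N+:3]=[O:1].COC(=O)C[C:4]#[C:7]C>>COC(=O)C[c:4]1[n:6][n:3][o:1][c:7]1C`

The step drawn here, read from left to right, is a 1,3-dipolar cycloaddition of nitrous oxide to an alkyne.

Which bonds are new on the product side? There are two: O1-C7 forms, and N6-C4 forms. Each end atom of the nitrous oxide is now bonded to one carbon of the former alkyne.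

Which bonds are gone? No bond between labelled atoms breaks. O1-N3, a double bond in the nitrous oxide, drops to a single bond. C7-C4 is a triple bond in the alkyne and a ring bond in the product.

What stands on the product side? The two molecules have become one neutral molecule, `COC(=O)C[c:4]1[n:6][n:3][o:1][c:7]1C`. Its five-membered ring holds O1, N3, N6, C4 and C7, and the formal charges of N6 and N3 are gone.

The energies are electronic, in the gas phase; the geometries come from B3LYP-D3(BJ)/def2-SVP and stay the same at both levels; a reaction energy is the difference between the separate, relaxed molecules of the two sides.

The reaction energy of this step is -42.0 kcal/mol at B3LYP/def2-SVP, -47.1 kcal/mol at B3LYP-D3(BJ)/def2-SVP; the shift is -5.1 kcal/mol.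

Within the class, over 119 counted steps, the median shift is -4.3 kcal/mol and eight of ten fall between -6.0 kcal/mol and -3.9 kcal/mol; this step, one of those counted, lies inside that span.

Given a further step of the class, the estimate of the reaction energy at B3LYP-D3(BJ)/def2-SVP is the value at B3LYP/def2-SVP less 4.3 kcal/mol; 1.7 kcal/mol is the margin, that span's farthest reach from its median; that margin is on the change of level alone.

This step by the rule: -42.0 kcal/mol less 4.3 kcal/mol comes to -46.3 kcal/mol; the calculation at B3LYP-D3(BJ)/def2-SVP has -47.1 kcal/mol, a gap of 0.8 kcal/mol, inside the margin; if the 4.3 kcal/mol is left out, the gap comes to 5.1 kcal/mol.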